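`[H]/[N:2]=[C:3](/C)[C@H:7](C)[CH:9]=O`

The bonds to make and break lie among the atoms N2, C3, C7 and C9 of this reaction: `[H]/[N:2]=[C:3](/C)[C@H:7](C)[CH:9]=O>>C[C@@:3]1([CH:9]=O)[NH:2][C@@H:7]1C`. The class of this step gathers steps that start from one molecule, drawn from a public data set and recomputed at one level, in each of which, as here, a carbon-carbon bond forms, a carbon-nitrogen bond forms, a carbon-carbon bond breaks and a carbon-nitrogen double bond becomes a single bond. Membership goes by the changing bonds and by which of them share an atom, not by what else the molecule bears; the largest member has 10 non-hydrogen atoms.

The starting molecule is an open chain holding an imine and an aldehyde. N2 is the imine nitrogen and bears one hydrogen. C3 is the imine carbon; it carries a methyl group and is joined to C7. C7 is a stereocentre with one hydrogen and one methyl group, and it is joined to C9, the aldehyde carbon. C9 bears its oxygen and one hydrogen. C7-C9 breaks and C3-C9 forms, which places the aldehyde carbon on C3. C7-N2 forms, and C3-N2 drops to a single bond. At the saddle point the reacting atoms make a ring of four atoms: C3, N2, C7 and C9. The product is an aziridine: C3, N2 and C7 close a three-membered ring, C3 now carries both its methyl group and the aldehyde group, and C3 and C7 are both stereocentres as drawn.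

B3LYP-D3(BJ)/def2-SVP, gas phase, for energies, geometries and harmonic frequencies alike; in this class one molecule passes through the saddle point, and both barriers count from the minimum at the reactant end of the path. A barrier with zero-point energy is the electronic barrier plus the change in the energy that vibrations retain at absolute zero. -2.4 kcal/mol: that is the correction of this step, whose barrier is 93.2 kcal/mol in electronic energy and 90.8 kcal/mol with zero-point energy. The class is counted over 99 steps: their median correction is -2.4 kcal/mol, and four in five of them fall between -3.3 kcal/mol and -1.5 kcal/mol; the step told here lies inside that range. With only the electronic barrier of a further step in hand: take off 2.4 kcal/mol, keep 0.9 kcal/mol as margin; at least four of five counted steps lay inside. Checked on this step itself: 90.8 kcal/mol from the rule, 90.8 kcal/mol from the calculation, a distance of 0.0 kcal/mol, inside the margin.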